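`CC(C)/[CH:2]=[S+:8]/[O-:9].CN(C)C(=O)[CH:3]=[CH2:1]>>CC(C)[C@@H:2]1[S:8][O:9][CH2:1][C@H:3]1C(=O)N(C)C`

`CC(C)/[CH:2]=[S+:8]/[O-:9].Brc1ccc([CH:3]=[CH2:1])cc1>>CC(C)[C@@H:2]1[S:8][O:9][CH2:1][C@H:3]1c1ccc(Br)cc1`

The two reactions drawn here belong to one class: read from left to right, each is a 1,3-dipolar cycloaddition of a sulfine (a thiocarbonyl oxide) to an alkene.

Both reactions start from the same sulfine, `CC(C)/[CH:2]=[S+:8]/[O-:9]`, and in both it meets a terminal alkene. In the sulfine, C2 carries an isopropyl group and one hydrogen and is double-bonded to S8, which bears a formal plus charge. O9 sits on S8 and bears a formal minus charge. The alkene of the dimethylcarbamoyl member is `[CH2:1]=[CH:3]C(=O)N(C)C`, and that of the 4-bromophenyl member is `[CH2:1]=[CH:3]c1ccc(Br)cc1`. In each alkene, C1 is a bare methylene end, and C3 is the inner carbon, with one hydrogen and the group that varies.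

In both members two bonds form: C2-C3 joins the sulfine carbon to the inner alkene carbon, and O9-C1 joins the sulfine oxygen to the methylene end. C2-S8 drops to a single bond, and C3-C1 drops to a single bond.

The one change between the members is the group on C3, an atom that gains a bond. In the dimethylcarbamoyl member, C3 holds the carbonyl carbon of the dimethylamide group directly. In the 4-bromophenyl member, C3 holds a benzene ring directly, with bromine at the para position of that ring.

The products are `CC(C)[C@@H:2]1[S:8][O:9][CH2:1][C@H:3]1C(=O)N(C)C` and `CC(C)[C@@H:2]1[S:8][O:9][CH2:1][C@H:3]1c1ccc(Br)cc1`. Each is a neutral, saturated five-membered ring running C2, S8, O9, C1, C3 and back to C2, with the isopropyl group on C2 and the varied group on C3.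

Two barriers that lie 1.0 kcal/mol or less apart count as too close to call; both members' barriers are counted from the separated molecules; both kinds of energy are asked on one set of geometries, optimised at B3LYP-D3(BJ)/def2-SVP, with the harmonic frequencies from there; the numbers compared are barriers at B3LYP-D3(BJ)/def2-SVP in the gas phase; to get the zero-point-corrected energy, the harmonic vibrations' zero-point energy is added to the electronic energy. Each member's transition state is the exo one; the endo paths are not compared here.

In electronic energy the barrier is 5.6 kcal/mol for the dimethylcarbamoyl member and 7.5 kcal/mol for the 4-bromophenyl member; the gap is 1.9 kcal/mol, and the lower barrier is the dimethylcarbamoyl member's.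

The barriers in the zero-point-corrected energy are 7.7 kcal/mol for the dimethylcarbamoyl member and 9.0 kcal/mol for the 4-bromophenyl member, a gap of 1.3 kcal/mol with the dimethylcarbamoyl member as the lower.

Going from electronic energy to the zero-point-corrected energy, the barrier of the dimethylcarbamoyl member moves by +2.1 kcal/mol, that of the 4-bromophenyl member by +1.5 kcal/mol; the gap, the 4-bromophenyl member's barrier less the dimethylcarbamoyl member's, goes from +1.9 kcal/mol to +1.3 kcal/mol: a move of 0.6 kcal/mol.

For the 436 pairs counted in this class, which 356 reactions make up, by size, the median move is 1.5 kcal/mol for a barrier and 0.1 kcal/mol for a gap, and eight gaps of ten move by 0.3 kcal/mol or less; where the gap is called in electronic energy, in 297 pairs, the order holds in the zero-point-corrected energy in 288, turns in none and is too close to call in 9; this pair is among those counted.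

As for a further pair of this class, carry the gap over from electronic energy to the zero-point-corrected energy unchanged and allow 0.3 kcal/mol, which covers eight cases of ten; against a gap's 0.1 kcal/mol, a barrier's own median move is 1.5 kcal/mol: twice as much or more; these numbers leave aside how near the harmonic treatment comes to the truth.

With 0.6 kcal/mol, the move of this pair's gap lies beyond the 0.3 kcal/mol that eight of ten keep; the order of the two holds, with the dimethylcarbamoyl member the lower in electronic energy as in the zero-point-corrected energy.

How often such an estimate holds was counted on some computed cases of the class; for further cases it may hold less often.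

The def2-SVP basis is too small for the bonds of oxidised sulfur. B3LYP-D3(BJ)/def2-SVP puts the electronic barriers too low: on the same geometries ωB97M-V/def2-TZVP gives 17.8 kcal/mol for the dimethylcarbamoyl member and 18.8 kcal/mol for the 4-bromophenyl member.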